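`CC(C)(C)[N:2]=[N+:1]=[N-:9].C[C:7]([N+](=O)[O-])=[CH2:5]`

A tert-butyl group sits on N2 of the azide `CC(C)(C)[N:2]=[N+:1]=[N-:9]`, N1 stands in the middle of the chain, and N9 at its end carries no substituent. In the alkene `C[C:7]([N+](=O)[O-])=[CH2:5]` a methyl and a nitro group share C7, and C5 is a bare methylene end.

Which nitrogen meets which carbon? The azide can add across the alkene in two orientations, and each closes a ring of five atoms. On the path named substituted carbon at terminal nitrogen, N2-C5 and N9-C7 form: `CC(C)(C)[N:2]=[N+:1]=[N-:9].C[C:7]([N+](=O)[O-])=[CH2:5]>>CC(C)(C)[N:2]1[N:1]=[N:9][C@:7](C)([N+](=O)[O-])[CH2:5]1`. On the path named substituted carbon at substituted nitrogen, N2-C7 and N9-C5 form: `CC(C)(C)[N:2]=[N+:1]=[N-:9].C[C:7]([N+](=O)[O-])=[CH2:5]>>CC(C)(C)[N:2]1[N:1]=[N:9][CH2:5][C@@:7]1(C)[N+](=O)[O-]`. On each path C5-C7 drops to a single bond, and N2-N1 drops to a single bond too.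

What would the structures alone lead one to expect? The forecaster mistook N9 for the nucleophilic end of the azide and N2 for its electrophilic end, whereas in an azide the substituted nitrogen is the nucleophilic end and the terminal nitrogen the electrophilic one. The forecaster argued that attack at C5 would push negative charge onto C7 and that the nitro group could take it up there. The forecaster thought that attack at C7 would leave negative charge on C5 with nothing to stabilize it. From that mistaken picture of the azide, the forecaster thought that the path with N2 at C5 would have the wrong polarity at both ends. The forecaster judged that the tert-butyl group on N2 would be a drawback at the quaternary carbon C7. The forecaster judged that this drawback would trim the supposed electronic advantage and would leave it standing. The forecaster expected that the substituted carbon at substituted nitrogen path would have the lower barrier; it also guessed by how much.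

Unless something else is named, an energy here is an electronic energy at ωB97M-V/def2-TZVP on geometries from B3LYP-D3(BJ)/def2-SVP in the gas phase and a barrier is counted from the separated molecules. The blind forecast that the substituted carbon at substituted nitrogen path would have the lower barrier does not hold: the barrier in electronic energy above the separated molecules at ωB97M-V/def2-TZVP//B3LYP-D3(BJ)/def2-SVP in the gas phase on the substituted carbon at terminal nitrogen path, 15.0 kcal/mol, is lower than that on the substituted carbon at substituted nitrogen path, 17.7 kcal/mol. As to the size of the gap, the blind forecast of 4.0 kcal/mol for the gap by which the substituted carbon at substituted nitrogen path would lie below the other, both barriers taken in electronic energy above the separated molecules at ωB97M-V/def2-TZVP//B3LYP-D3(BJ)/def2-SVP in the gas phase, came out 6.7 kcal/mol too large.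

In the calculation, the barrier in electronic energy above the separated molecules at ωB97M-V/def2-TZVP//B3LYP-D3(BJ)/def2-SVP in the gas phase of the substituted carbon at terminal nitrogen path lies 2.7 kcal/mol below that of the substituted carbon at substituted nitrogen path, and the substituted carbon at terminal nitrogen path is favoured over the substituted carbon at substituted nitrogen path, of the paths computed.

What do the two transition states look like? Charges are IAO charges and bond orders are Wiberg bond orders in the IAO basis, at B3LYP-D3(BJ)/def2-SVP. The transition state is early in both paths, and the two paths are about the same in the mean share of their change in bond order that the two forming bonds have made, the charge on N9 and the synchronicity, all at the transition state.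

The next thing to read is the charge on the atoms that carry the new bonds. With N2-C5 and N9-C7 forming, the saddle point has a charge of -0.18 e on N2 at the transition state of the substituted carbon at terminal nitrogen path, a charge of -0.23 e on C5 and a charge of 0.02 e on C7. With N2-C7 and N9-C5 forming, the saddle point has a charge of -0.20 e on N2 at the transition state of the substituted carbon at substituted nitrogen path, a charge of 0.07 e on C7 and a charge of -0.26 e on C5.

The ring products are `CC(C)(C)N1C[C@@](C)([N+](=O)[O-])N=N1` on the one path and `CC(C)(C)N1N=NC[C@@]1(C)[N+](=O)[O-]` on the other, and the reaction energy in electronic energy between the separate, relaxed molecules of the two sides at ωB97M-V/def2-TZVP//B3LYP-D3(BJ)/def2-SVP in the gas phase on the substituted carbon at substituted nitrogen path, -28.0 kcal/mol, is higher than that on the substituted carbon at terminal nitrogen path, -29.6 kcal/mol.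

A final comparison takes the barriers at the level of the geometries, where the barrier in electronic energy above the separated molecules at B3LYP-D3(BJ)/def2-SVP in the gas phase on the substituted carbon at substituted nitrogen path, 10.4 kcal/mol, and that on the substituted carbon at terminal nitrogen path, 9.6 kcal/mol, are about the same.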